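`Fc1ccccc1[C@@H:6]1[CH:2]=[CH:8][O:4]1`

Let us start with what sits around the reacting atoms. C6 carries a hydrogen and an aryl ring with a fluorine on its ortho carbon, and C6 is bonded to O4. O4 is also bonded to C8, C8 is double-bonded to C2, and C2 is bonded to C6, so these four atoms make a four-membered ring. C2 and C8 each carry one hydrogen. On the board, the step is `Fc1ccccc1[C@@H:6]1[CH:2]=[CH:8][O:4]1>>Fc1ccccc1/[CH:6]=[CH:2]/[CH:8]=[O:4]`.

The step drawn here, read from left to right, is a four-electron ring opening of a 2H-oxete.

Reading across the arrow, O4-C6 breaks. O4-C8 rises to a double bond, C2-C6 rises to a double bond, and C8-C2 drops to a single bond. The aryl ring stays on C6, now an alkene carbon, and C8 ends as the carbon of an aldehyde group.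

We optimise the saddle point and the minima on both sides at B3LYP-D3(BJ)/def2-SVP, and every other level here is a single point on those geometries. What does each change of level do to this barrier, and how high does it stand at each level? How much energy lies between the two sides?

The level is B3LYP-D3(BJ)/def2-SVP in the gas phase and the energies are given in electronic energy, unless something else is named; a barrier is counted from the reactant at its lowest located minimum.

We take the levels in turn, with the basis set changing first and then the functional as well. Going from B3LYP-D3(BJ)/def2-SVP to B3LYP-D3(BJ)/6-31G(d)//B3LYP-D3(BJ)/def2-SVP, in electronic energy in the gas phase, lowers the barrier, counted from the reactant at its lowest located minimum, by 1.3 kcal/mol. Next comes a new functional with a new basis set, and going from B3LYP-D3(BJ)/def2-SVP to PBE0-D3(BJ)/def2-TZVP//B3LYP-D3(BJ)/def2-SVP, in electronic energy in the gas phase, raises the barrier, counted from the reactant at its lowest located minimum, by 2.0 kcal/mol. Last, with another functional on that same basis set, going from B3LYP-D3(BJ)/def2-SVP to ωB97X-D/def2-TZVP//B3LYP-D3(BJ)/def2-SVP, in electronic energy in the gas phase, raises the barrier, counted from the reactant at its lowest located minimum, by 3.8 kcal/mol.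

For the heights themselves we keep the same order, and the barrier in electronic energy above the reactant at its lowest located minimum in the gas phase, always with the saddle point and the minima on both sides as optimised at B3LYP-D3(BJ)/def2-SVP, comes to 19.1 kcal/mol at B3LYP-D3(BJ)/def2-SVP, 17.8 kcal/mol at B3LYP-D3(BJ)/6-31G(d), 21.1 kcal/mol at PBE0-D3(BJ)/def2-TZVP and 22.9 kcal/mol at ωB97X-D/def2-TZVP.

Now we turn to the energy between the two sides, again in the same order. The geometry's own level gives a reaction energy in electronic energy between the separate, relaxed molecules of the two sides at B3LYP-D3(BJ)/def2-SVP in the gas phase that comes to -33.8 kcal/mol. The change of basis set gives a reaction energy in electronic energy between the separate, relaxed molecules of the two sides at B3LYP-D3(BJ)/6-31G(d)//B3LYP-D3(BJ)/def2-SVP in the gas phase that comes to -34.3 kcal/mol. Next stands a reaction energy in electronic energy between the separate, relaxed molecules of the two sides at PBE0-D3(BJ)/def2-TZVP//B3LYP-D3(BJ)/def2-SVP in the gas phase that comes to -29.7 kcal/mol. The last entry on the board is a reaction energy in electronic energy between the separate, relaxed molecules of the two sides at ωB97X-D/def2-TZVP//B3LYP-D3(BJ)/def2-SVP in the gas phase that comes to -30.0 kcal/mol.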